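The ring of atoms in which the bonds change is drawn in `C=C/[CH:7]=[N+:2](/C)[O-:1].CS(=O)(=O)[C:9]#[N:6]>>C=C[C@H:7]1[N:2](C)[O:1][C:9](S(C)(=O)=O)=[N:6]1`: it has five members, with O1, N2 and C7 from one molecule and C9 and N6 from the other. The molecule with three of these atoms is a nitrone. Its C7 is double-bonded to N2 and carries one hydrogen and a vinyl group; N2, with a formal positive charge, carries a methyl group and O1, which has a formal negative charge. The other molecule is methanesulfonyl cyanide, in which C9 is triple-bonded to N6 and singly bonded to the sulfur of the methylsulfonyl group. Two bonds form: C7-N6 joins the vinyl-bearing carbon to the cyano nitrogen, and O1-C9 joins the nitrone oxygen to the cyano carbon. C7-N2 drops to a single bond, and N6-C9 drops to a double bond. New in the product is a five-membered ring closed by these two bonds, in which C7 now bears N6, C9 bears O1 and the methylsulfonyl group, and N2 and O1 carry no formal charge.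

The numbers of 32 reactions of our own computing, each, as drawn, a 1,3-dipolar cycloaddition of a nitrone to a nitrile, stand together on a card (a summary in numbers, counted over reactions of one class) of this reaction's class; they all pair a nitrone with a cyanoformate ester, a carbamoyl cyanide, a sulfonyl cyanide or an N,N-disubstituted cyanamide. Measured from the separated molecules, every barrier here is an electronic energy at ωB97M-V/def2-TZVP//B3LYP-D3(BJ)/def2-SVP in the gas phase. The barriers on the card centre on a median of 7.8 kcal/mol and, for eight of ten, stay between 3.2 kcal/mol and 12.9 kcal/mol. Estimating each member by the median of all the others gives a mean absolute error of 3.6 kcal/mol, and 19% of the members come out within two kcal/mol. The other members' median gives this reaction 8.3 kcal/mol. The calculation on this reaction itself puts the barrier at 6.5 kcal/mol. This barrier lies inside the span in which eight of ten of the card's barriers lie. By 1.8 kcal/mol the estimate is too high: a miss smaller than the card's mean error, 3.6 kcal/mol. At the saddle point, C7-N6 spans 1.98 Å to 2.14 Å over the card's middle eight tenths, is estimated at 2.06 Å and calculated at 2.18 Å; O1-C9 spans 1.76 Å to 1.98 Å over the card's middle eight tenths, is estimated at 1.83 Å and calculated at 1.70 Å.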